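Student: When `CC(C)=CN=C=O` closes to `CC1(C)C2C(=O)N21`, which of the two new bonds changes first, and how high is the climb?

Tutor: Let us start with what the drawing shows. In `C[C:7](C)=[CH:6][N:8]=[C:9]=O` the carbon C7 carries two methyl groups and is drawn with a double bond to C6. C6 carries one hydrogen and is attached to N8. N8 is the nitrogen of the isocyanate group, and C9 is its carbon, which also holds the oxygen. In the product `C[C:7]1(C)[N:8]2[C:9](=O)[CH:6]21` there are two new bonds. C6-C9 forms, which closes a three-membered ring of C6, N8 and C9 with the carbonyl group in it. C7-N8 forms, which closes a second three-membered ring of C6, C7 and N8. The two rings share the edge between C6 and N8. C7-C6 drops to a single bond, and N8-C9 drops to a single bond as well. The four reacting atoms make up a ring of four in the transition state.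

Here is what a forecaster expected from these structures alone. The forecaster reasoned that two fused small rings and the loss of the chain's conjugation should make the product very costly. It reasoned that the transition state should therefore lie late. On the sequence, the forecaster thought that the lone pair of N8 would engage C7 in the opening motion, and that C9 would come down onto C6 afterwards. The forecaster pictured both changes inside one passage through one transition state. For the height, the forecaster expected a cost above that of ordinary ring closures.

Now we walk along the path. Two conventions are needed. For the energies, unless something else is named, an energy here is an electronic energy at B3LYP-D3(BJ)/def2-SVP in the gas phase, and a barrier is counted from the minimum at the reactant end of the path. For the bonds, the bond orders are of Wiberg's kind, in the IAO basis.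

Look at the start of the stretch, at the two distances that must close: at 3% of the stretch of the path in which the bonds change the electronic energy at B3LYP-D3(BJ)/def2-SVP in the gas phase is 25.8 kcal/mol above the minimum at the reactant end of the path, with C6-C9 at 2.14 Å (bond order 0.07), C7-N8 at 2.41 Å (0.08).

Next, where is the top? The calculation gives that the transition state comes at 64% of the stretch of the path in which the bonds change. The height of that top comes out as a 72.6 kcal/mol barrier in electronic energy above the minimum at the reactant end of the path at B3LYP-D3(BJ)/def2-SVP in the gas phase. Beside it, on the same geometries, the calculation gives a 65.7 kcal/mol barrier in electronic energy above the minimum at the reactant end of the path at ωB97M-V/def2-TZVP//B3LYP-D3(BJ)/def2-SVP in the gas phase. On the height, the blind forecast of 55.0 kcal/mol for the barrier in electronic energy above the minimum at the reactant end of the path at B3LYP-D3(BJ)/def2-SVP in the gas phase came out 17.6 kcal/mol too low.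

What do the two new bonds look like just past the top? There, at 74% of the stretch of the path in which the bonds change the electronic energy at B3LYP-D3(BJ)/def2-SVP in the gas phase is 71.5 kcal/mol above the minimum at the reactant end of the path, with C6-C9 at 1.49 Å (bond order 0.87), C7-N8 at 2.02 Å (0.48).

Now your question about the sequence. The calculation finds that C6-C9 is half changed at 43% of the stretch of the path in which the bonds change, whereas C7-N8 is half changed at 73% of that stretch. On the sequence, the blind forecast that C7-N8 would change before C6-C9 along the path does not hold: along the path C6-C9 changes before C7-N8.

How many stages does the path have? Here the forecast that the path would run in one stage holds: the path runs in one stage.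

That leaves the place of the transition state: the forecast that the transition state would be late does not hold: judged by how far the bond changes have come, the transition state is central.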